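`c1ccc([C:8]#[N+:3][S-:9])cc1.CCC[CH:4]=[CH2:5]`

Two bonds have to be made in this step, C8-C5 and S9-C4, and as drawn no bond has to be broken outright: `c1ccc([C:8]#[N+:3][S-:9])cc1.CCC[CH:4]=[CH2:5]>>CCC[C@H:4]1[S:9][N:3]=[C:8](c2ccccc2)[CH2:5]1`. As drawn, from left to right, this step is a 1,3-dipolar cycloaddition of a nitrile sulfide to an alkene.

Start with the left side. The nitrile sulfide `c1ccc([C:8]#[N+:3][S-:9])cc1` carries a phenyl group on C8. C8 is drawn with a triple bond to N3, N3 bears the formal positive charge, and S9, at the other end of the three-atom unit, bears the formal negative charge. The alkene `CCC[CH:4]=[CH2:5]` has two distinct carbons: C5 is its methylene end, and C4 carries the propyl chain. Each alkene carbon takes one new bond to an end of the three-atom unit, C5 to C8 and C4 to S9, so a ring closes.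

The product as drawn, `CCC[C@@H:4]1[CH2:5][C:8](c2ccccc2)=[N:3][S:9]1`, has a five-membered ring. In the same drawing C8-N3, triple on the left, stands double on the right, and C5-C4 drops to a single bond. C5 becomes a ring methylene, and C4 a ring carbon that bears a hydrogen, the propyl chain and S9. C4 is a stereocentre in the product as drawn. The formal charges on N3 and S9 are gone from the drawing, while the phenyl group on C8 and the propyl chain on C4 stand on both sides alike.

For the path itself, what follows is electronic energy at B3LYP-D3(BJ)/def2-SVP in the gas phase, with each barrier counted from the complex of the two partners, wherever nothing else is named. By bond order is meant the Wiberg bond order in the IAO basis.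

Where does the transition state lie? 36% of the stretch of the path in which the bonds change lies before the transition state. The atoms to look at there are C8, C5, S9 and C4: at 36% of the stretch of the path in which the bonds change, the electronic energy at B3LYP-D3(BJ)/def2-SVP in the gas phase is 12.1 kcal/mol above the complex of the two partners, with C8-C5 at 2.25 Å (bond order 0.28), S9-C4 at 2.80 Å (0.23). How far have the two forming bonds come at the transition state? The two forming bonds have made 26% of their change in bond order at the transition state, on average: by that measure (under 40% early, over 60% late) it is early; where it lies on the way, in per cent of the stretch, is another measure. And how high is the barrier? The calculation gives a barrier of 12.1 kcal/mol at B3LYP-D3(BJ)/def2-SVP in the gas phase, in electronic energy, above the complex of the two partners, with a barrier of 15.1 kcal/mol at ωB97M-V/def2-TZVP//B3LYP-D3(BJ)/def2-SVP in the gas phase, in electronic energy, above the complex of the two partners beside it.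

The path runs in one stage. Turn then to C8-C5 and S9-C4 again: at 100% of the stretch of the path in which the bonds change, the electronic energy at B3LYP-D3(BJ)/def2-SVP in the gas phase is 27.8 kcal/mol below the complex of the two partners, with C8-C5 at 1.55 Å (bond order 0.97), S9-C4 at 2.10 Å (0.86).

In the calculation, from the point at 100% of that stretch the energy has 9.9 kcal/mol yet to fall to the minimum at the product end of the path. The computed step has a reaction energy of -37.7 kcal/mol at B3LYP-D3(BJ)/def2-SVP in the gas phase, in electronic energy, between the minima at the two ends of the path. With the geometries unchanged, a better level, ωB97M-V/def2-TZVP, gives this step a reaction energy of -46.7 kcal/mol.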